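Reaction to keep in front of me, groups first: `Fc1ccc(/[CH:8]=[S+:6]/[O-:4])cc1.CS[CH:5]=[CH2:1]>>CS[C@H:5]1[O:4][S:6][C@@H:8](c2ccc(F)cc2)[CH2:1]1`. On the left, C8 carries one hydrogen and a benzene ring with fluorine para to C8, and C8 is drawn double-bonded to S6. S6 carries the formal plus charge and is joined to O4, which carries the formal minus charge. The second partner is a vinyl sulfide. C5 carries one hydrogen and a methylthio group, bonded to C5 through its sulfur, and C5 is drawn double-bonded to C1. C1 is a plain methylene end with two hydrogens. That puts the aryl ring on C8 and the methylthio group on C5, with hydrogens alone on C1.

As drawn, from left to right, this step is a 1,3-dipolar cycloaddition of a sulfine (a thiocarbonyl oxide) to an alkene.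

Now the account of the step. Two bonds form. C8-C1 is the new carbon-carbon bond: the aryl-bearing carbon of the sulfine joins the methylene end of the alkene. O4-C5 is the new carbon-oxygen bond: the oxygen of the sulfine joins the carbon that bears the methylthio group. In the same step C8-S6 drops to a single bond and C1-C5 drops to a single bond. O4 and S6 stay joined, by a single line on both sides of the arrow, and the formal charges on them are gone in the product. Every atom of both reactants ends up in that one product, and each hydrogen stays on its carbon.

The product has a saturated ring of five atoms, running C5, O4, S6, C8, C1 and back to C5. C5 now holds two heteroatoms, the ring oxygen O4 and the sulfur of the methylthio group, along with C1 and its hydrogen. C8 holds S6, C1, its hydrogen and the aryl ring. C1 remains a methylene, now the ring member between the two substituted carbons. C5 and C8 are both drawn as stereocentres in the product.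

At the saddle point the reacting atoms form a ring of five atoms, and the shape is endo.

Counted from the complex of the two partners, the energies are electronic, at B3LYP-D3(BJ)/def2-SVP in the gas phase; how far a bond has come is measured by the share made of its change in Wiberg bond order from end to end of the path. This step's barrier is 11.1 kcal/mol and its reaction energy -32.1 kcal/mol. The saddle point has C8-C1 at 2.02 Å (bond order 0.52) and O4-C5 at 2.47 Å (bond order 0.21). There the two forming bonds have come 36% of their way on the mean; in its class, 299 steps computed alike, the median is 37% and eight of ten lie between 33% and 39%: this step lies inside that span. Halved at the median of their reaction energies, -30.6 kcal/mol, these steps show a median of 36% at the saddle points of the more downhill half and of 38% in the other half: in this class the bonds have come less far at the saddle points of the more downhill steps; this step is of the more downhill half. Over 87 classes computed alike the classes' saddle points lie at a median of 27% in the most downhill third of the classes, by their median reaction energies (-107.9 kcal/mol to -31.5 kcal/mol), of 39% in the middle third and of 51% in the third at the uphill end (-9.5 kcal/mol to +39.7 kcal/mol); this step's class, at -30.6 kcal/mol, stands in the middle third; for related steps textbooks know this direction, the more downhill the earlier the saddle point, as the Hammond postulate. On a next step of this step's class allow for 4 points to either side of the class's median: eight of ten or more of its steps lie within that; less far the more downhill that next step is. At the more reliable ωB97M-V/def2-TZVP the median reaction energy for this step's class would be about -27 kcal/mol in place of -30.6 kcal/mol.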